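Which bonds have to be made and which broken in `CC(=O)[C:1]([C:7](C)=[O:5])=[C:9]=[O:6].[CH:8]#[CH:10]>>CC(=O)[c:1]1[c:7](C)[o:5][cH:8][cH:10][c:9]1=[O:6]`?

As drawn, from left to right, this step is a [4+2] cycloaddition of an alpha-oxoketene with an alkyne to a 4H-pyran-4-one.

Two bonds form, O5-C8 and C9-C10. The new O5-C8 bond links an acetyl oxygen to one alkyne carbon, and the new C9-C10 bond links the ketene carbon to the other alkyne carbon. No pair of bonded atoms comes apart. Among the bonds already present, O5-C7 drops to a single bond, C1-C9 drops to a single bond, C8-C10 drops to a double bond, and C7-C1 rises to a double bond.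

What are the two molecules on the left? The ketene `CC(=O)[C:1](=[C:9]=[O:6])[C:7](C)=[O:5]` has C9 between C1 and O6, double-bonded to each. C1 carries two acetyl groups. The carbonyl carbon of one of them is C7, which holds a methyl group and O5. The alkyne `[CH:8]#[CH:10]` is ethyne, with C8 and C10 joined by a triple bond and one hydrogen on each.

What stands on the right? The product `CC(=O)[c:1]1[c:7](C)[o:5][cH:8][cH:10][c:9]1=[O:6]` has a six-membered ring that runs C1, C7, O5, C8, C10, C9 and back to C1. O6 is the ketone oxygen on C9, and the remaining acetyl group stands on C1.

A reaction energy is the difference between the separate, relaxed molecules of the two sides; the geometries come from B3LYP-D3(BJ)/def2-SVP and stay the same at both levels; the comparison is of electronic energies in the gas phase. This step's reaction energy is -62.8 kcal/mol at B3LYP-D3(BJ)/def2-SVP and -55.0 kcal/mol at ωB97M-V/def2-TZVP; the shift is +7.8 kcal/mol. Among the 277 steps counted for this class, shifts run from +4.5 kcal/mol to +7.2 kcal/mol in eight cases of ten, with a median of +6.0 kcal/mol; among those counted, this step lies over that span. On a further step of the class, add 6.0 kcal/mol to the value at B3LYP-D3(BJ)/def2-SVP, and the result estimates that step's reaction energy at ωB97M-V/def2-TZVP; 1.5 kcal/mol is the margin, that span's farthest reach from its median; the margin is on the shift between the two levels alone, not on how accurate either level is. On this step: -62.8 kcal/mol plus 6.0 kcal/mol gives -56.8 kcal/mol, against -55.0 kcal/mol at ωB97M-V/def2-TZVP, 1.8 kcal/mol away, outside the margin.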